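A: Start with the drawn molecule, `C[Si](C)(C)O[C:7](=[CH2:8])[O:4][CH2:6]/[CH:5]=[CH:2]/C=O`. C8 is a plain methylene end, double-bonded to C7. C7 also carries a trimethylsilyloxy group and O4. O4 is joined to the methylene C6. C6 is joined to C5, C5 is double-bonded to C2, and C2 bears the formyl group.

B: Which atoms can meet?

A: The two ends of that chain, C8 and C2. The reaction as drawn is `C[Si](C)(C)O[C:7](=[CH2:8])[O:4][CH2:6]/[CH:5]=[CH:2]/C=O>>C[Si](C)(C)O[C:7]([CH2:8][C@@H:2](C=O)[CH:5]=[CH2:6])=[O:4]`. C8-C2 forms and O4-C6 breaks.

B: What do the neighbouring bonds do?

A: For the terms, by bond order is meant the Wiberg bond order in the IAO basis, by charge the IAO charge, at B3LYP-D3(BJ)/def2-SVP. In the drawing, C7-O4 rises to a double bond and C6-C5 rises to a double bond, while C8-C7 drops to a single bond and C5-C2 drops to a single bond. In the product, C2 carries the formyl group, C8 and a vinyl group made of C5 and C6.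

B: Where is the fork, if the same bonds change on both paths?

A: In the shape. The reacting atoms form a ring of six atoms: C8, C7, O4, C6, C5 and C2. On the chair path they lie roughly as in the chair form of cyclohexane and lead to `[CH2:6]=[CH:5][C@H:2](C=O)[CH2:8][C:7](=[O:4])O[Si](C)(C)C`. On the boat path they lie roughly as in its boat form and lead to `[CH2:6]=[CH:5][C@@H:2](C=O)[CH2:8][C:7](=[O:4])O[Si](C)(C)C`. The two products as drawn are mirror images, differing only in configuration at C2, and each path gives both. Both transition states are s-trans at the carbonyl group on C2.

B: What would one expect from the structures alone?

A: The forecaster reasoned that the chair path would have the lower barrier because its two partial bonds would be staggered. The forecaster argued that the boat would bring eclipsing and would push the formyl group toward C8 and O4. The forecaster judged that the gap would be the usual margin for a largely unhindered open chain, and it expected the flexible C7 side to trim that margin somewhat. Unless something else is named, barriers are counted from the reactant at its lowest located minimum and given in electronic energy, in the gas phase, at ωB97M-V/def2-TZVP//B3LYP-D3(BJ)/def2-SVP. On the order of the paths, the blind forecast that the chair path would have the lower barrier holds: the barrier in electronic energy above the reactant at its lowest located minimum at ωB97M-V/def2-TZVP//B3LYP-D3(BJ)/def2-SVP in the gas phase on the chair path, 25.6 kcal/mol, is lower than that on the boat path, 28.0 kcal/mol. The blind forecast of 3.0 kcal/mol for the gap by which the chair path would lie below the other, both barriers taken in electronic energy above the reactant at its lowest located minimum at ωB97M-V/def2-TZVP//B3LYP-D3(BJ)/def2-SVP in the gas phase, came out 0.6 kcal/mol too large, which counts as a hit.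

B: And the computed gap itself?

A: In the calculation, the barrier in electronic energy above the reactant at its lowest located minimum at ωB97M-V/def2-TZVP//B3LYP-D3(BJ)/def2-SVP in the gas phase of the chair path lies 2.4 kcal/mol below that of the boat path, and the chair path is favoured over the boat path, of the paths computed.

B: And at the level of the geometries?

A: The barrier in electronic energy above the reactant at its lowest located minimum at B3LYP-D3(BJ)/def2-SVP in the gas phase on the boat path, 23.1 kcal/mol, is higher than that on the chair path, 21.5 kcal/mol.

B: The two products?

A: The reaction energy in electronic energy between the reactant and the product, each at its lowest located minimum at ωB97M-V/def2-TZVP//B3LYP-D3(BJ)/def2-SVP in the gas phase on the boat path, -32.5 kcal/mol, and that on the chair path, -32.5 kcal/mol, are about the same.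

B: Now the saddle points. How far has each come?

A: The optimised structures have lengths of 2.46 Å for C8-C2 and 1.88 Å for O4-C6 at the chair transition state and lengths of 2.54 Å for C8-C2 and 1.89 Å for O4-C6 at the boat transition state. The transition state is early in both paths.

B: Which of the two bonds has moved further on each path?

A: At the chair transition state, O4-C6 is further along than C8-C2, and at the boat transition state, C8-C2 is less advanced than O4-C6.

B: What stays alike between the two?

A: The two paths are about the same in the O4-C6 distance, the charge on C8, the charge on O4, the charge on C6 and the charge on C2, all at the transition state.

B: And what differs?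

A: C8-C2 at the boat transition state, 2.54 Å, is longer than that bond at the chair transition state, 2.46 Å.

B: Does the C8-C2 distance at the transition state go along with the barrier?

A: In this pair the lower barrier in electronic energy above the reactant at its lowest located minimum at ωB97M-V/def2-TZVP//B3LYP-D3(BJ)/def2-SVP in the gas phase goes with the shorter C8-C2 distance at the transition state.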